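On seeing the structures the forecaster thought of the cost to the ring. The step as drawn is `c1c(ccc(O[c:2]2ccc([cH:4][cH:7]2)-c2ccn(C(=O)N)n2)c1)F.[CH3:5]>>C1C=C([CH:4][C@H:7]([C:2]=1Oc1ccc(cc1)F)[CH3:5])c1nn(C(N)=O)cc1`. The drawing shows an addition of a small carbon radical to a ring carbon of a six-membered aromatic ring. In the substrate C2 bears the aryloxy group, C7 stands next to C2, and C4 stands next to C7. The one bond that forms is C7-C5, joining C7 to the carbon of the methyl radical. What has to be known here? Two things: the height of the barrier and the length of C7-C5 at the transition state.

The forecaster reasoned that the cost should come mainly from starting to disrupt the aromatic sextet. It expected the new carbon-carbon bond to repay part of that cost, and it judged the step exothermic overall. The transition state should therefore be early, with a long forming bond. Do the substituents change that? The forecaster reasoned that spin should be shared among C2, C4 and the ring carbon para to C7. The aryloxy oxygen was thought to offer a little stabilisation through its lone pair. The forecaster argued that the pyrazolyl group should sit on a carbon with almost no spin. Its effect should be a weak inductive one. The fluorine on the distant ring should be irrelevant. The barrier should therefore lie close to that for methyl addition to plain benzene, perhaps slightly below it. Weak long-range attraction might lower it a little. The forecaster guessed one figure for the barrier and one for C7-C5.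

On what terms are the energies counted? For this step, the measure is gas-phase electronic energy, from the separated molecules. Both energies and geometries were computed with OrbMol v2 (a neural network potential).

What separates the two sides? The calculation reports a reaction energy that comes to -18.4 kcal/mol between the separated, relaxed molecules of both sides. And how high is the saddle point? The step has a barrier of 7.5 kcal/mol. The blind guess of 7.5 kcal/mol for the barrier was right to the printed digit. The path started from one initial conformer.

What can be said of the geometry? The two ring bonds at C7 deserve a look. The optimised structures give a C4-C7 length of 1.38 Å at the reactant end and C7-C2 at 1.39 Å at the path's start. Beside these stand C4-C7 at 1.41 Å in the transition structure and C7-C2 at 1.41 Å in the transition structure. The set is completed by C4-C7 at 1.50 Å at the product end of the path and C7-C2 at 1.49 Å at the product end of the path. And the new bond itself? The computed values are C7-C5 at 1.54 Å in the path's last minimum and C7-C5 at 2.19 Å at the saddle. The forecast of 2.30 Å for C7-C5 was 0.11 Å too long. The potential was built to copy ωB97M-V/def2-TZVPD. One shift fitted to DFT on steps of this kind raised the energy of the separated reactants by four tenths of a kcal/mol.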